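`Br[C:1]([CH:3]=[CH2:4])=[CH2:7].C1CC1[CH:6]=[O:8]`

What does exchanging the cyclopropyl group on C6 of the aldehyde `[O:8]=[CH:6]C1CC1` for the isopropyl group of `CC(C)C=O` do to its ring-forming reaction with the diene `[CH2:4]=[CH:3][C:1](=[CH2:7])Br`?

The answer starts from the structures. In both members the diene carries bromine on C1, and its two ends, C4 and C7, are the atoms that meet the aldehyde. Two bonds form: C4-C6 and C7-O8. C3-C1 rises to a double bond, while C4-C3, C1-C7 and C6-O8 each drop to a single bond. The products, `Br[C:1]1=[CH:3][CH2:4][C@H:6](C2CC2)[O:8][CH2:7]1` and `CC(C)[C@@H:6]1[CH2:4][CH:3]=[C:1](Br)[CH2:7][O:8]1`, are six-membered rings with the bromine still on C1.

The varied group is bonded directly to C6, a reacting atom that gains a new bond. C6 is in turn bonded to O8, the atom that receives the other new bond. This leaves four questions. How high is the barrier in each member? How long are the two forming bonds at each transition state? What charges sit on the four atoms that join? Where does each step end?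

The barrier comes first. What follows is electronic energy at ωB97M-V/def2-TZVP on geometries from B3LYP-D3(BJ)/def2-SVP in the gas phase wherever nothing else is named, with each barrier counted from the separated molecules. In the calculation, from the cyclopropyl member to the isopropyl member the barrier in electronic energy above the separated molecules at ωB97M-V/def2-TZVP//B3LYP-D3(BJ)/def2-SVP in the gas phase goes down by 2.3 kcal/mol, from 29.3 kcal/mol to 27.0 kcal/mol.

Now the two transition states. In each member the reacting atoms form a ring of six atoms, and the shape is endo. The group stands on C6. The bond to ask about next is C4-C6, and then C7-O8, the bond at the neighbouring oxygen. The charges on the atoms of these two bonds belong to the same inspection. Bond orders are Wiberg bond orders in the IAO basis and charges are IAO charges, at B3LYP-D3(BJ)/def2-SVP. Set side by side in the optimised structures, the two members are about the same in the C4-C6 distance, the C7-O8 distance, the charge on C4, the charge on C7, the charge on C6 and the charge on O8, all at the transition state.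

Where does each transition state stand on the path between the reactants and the product? The transition state is central in both members.

Where does each step end? For the two products, the calculation finds that the reaction energy in electronic energy between the separate, relaxed molecules of the two sides at ωB97M-V/def2-TZVP//B3LYP-D3(BJ)/def2-SVP in the gas phase for the isopropyl member, -28.1 kcal/mol, is lower than that for the cyclopropyl member, -25.5 kcal/mol.

The optimised structures supply a second pair of barriers: the barrier in electronic energy above the separated molecules at B3LYP-D3(BJ)/def2-SVP in the gas phase for the isopropyl member, 21.8 kcal/mol, is lower than that for the cyclopropyl member, 24.4 kcal/mol.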